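`C[C:1](C)=[S+:6][O-:3].COC(=O)[C:9]#[C:4]C(F)(F)F`

Two methyl groups sit on C1, the carbon of one partner, while an ester group sits on C9 and a trifluoromethyl group on C4, the two alkyne carbons of the other, in the step drawn as `C[C:1](C)=[S+:6][O-:3].COC(=O)[C:9]#[C:4]C(F)(F)F>>COC(=O)[C:9]1=[C:4](C(F)(F)F)[O:3][S:6][C:1]1(C)C`. The step drawn here, read from left to right, is a 1,3-dipolar cycloaddition of a sulfine (a thiocarbonyl oxide) to an alkyne. In the sulfine `C[C:1](C)=[S+:6][O-:3]`, C1 is double-bonded to S6, S6 carries a formal positive charge, and O3, singly bonded to S6, carries a formal negative charge. In the alkyne `COC(=O)[C:9]#[C:4]C(F)(F)F`, a triple bond joins C9 and C4; the group on C9 is a methyl ester, attached through its carbonyl carbon, and neither alkyne carbon bears a hydrogen. The product `COC(=O)[C:9]1=[C:4](C(F)(F)F)[O:3][S:6][C:1]1(C)C` is one neutral molecule with a ring of five atoms: C1, C9, C4, O3 and S6. Two bonds form: C1-C9 joins the carbon bearing the two methyl groups to the ester-bearing alkyne carbon, and O3-C4 joins the sulfine oxygen to the carbon bearing the trifluoromethyl group. No drawn bond is gone on the product side. C1-S6 drops to a single bond, and C9-C4, triple in the alkyne, is a double bond in the ring. In the product, C1 has four single bonds, to its two methyl groups, S6 and C9. S6 and O3 carry no formal charge there. The two levels differ in how the energy is computed, not in the structures: the geometries are those of B3LYP-D3(BJ)/def2-SVP; by reaction energy is meant the difference between the separate, relaxed molecules of the two sides; the comparison is of electronic energies in the gas phase. This step's reaction energy reads -67.3 kcal/mol at B3LYP-D3(BJ)/def2-SVP and -46.7 kcal/mol at B3LYP-D3(BJ)/def2-TZVP; that is a shift of +20.6 kcal/mol. For this class (679 counted steps), the median shift is +19.0 kcal/mol and eight of ten fall between +17.7 kcal/mol and +20.7 kcal/mol; this step is among those counted and lies inside that span. For a further step of this class, the reaction energy at B3LYP-D3(BJ)/def2-TZVP is estimated as the one at B3LYP-D3(BJ)/def2-SVP plus 19.0 kcal/mol; 1.7 kcal/mol is the margin, that span's farthest reach from its median; that margin is on the change of level alone. On this step: -67.3 kcal/mol plus 19.0 kcal/mol gives -48.3 kcal/mol; the value computed at B3LYP-D3(BJ)/def2-TZVP is -46.7 kcal/mol; the difference, 1.6 kcal/mol, is inside the margin.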